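What could the forecaster see, and what stayed hidden? It saw the two drawn structures and the list of bonds that change. The reactant `C[C:5](C)(/[CH:6]=[CH:4]/O)[NH2:3]` was one of them. The product `C[C:5](C)=[CH:6][C@H:4](O)[NH2:3]` was the other. It saw no length, no bond order and no energy.

The structures themselves say this much. In the reactant the amino nitrogen N3 sits on C5, the carbon that also bears two methyl groups. In the product N3 sits on C4, the carbon that bears the hydroxyl group. N3-C4 forms and C5-N3 breaks. C4-C6 drops to a single bond, and C5-C6 rises to a double bond. At the saddle point the reacting atoms N3, C4, C6 and C5 make a ring of four.

How high should the barrier be? The forecaster reasoned that a shift of nitrogen through so compact a ring is electronically unfavourable, so it expected a cost comparable to nearly breaking the carbon-nitrogen bond outright. It thought that the two methyl groups would stabilise positive character growing on C5. It reasoned that the nitrogen lone pair could interact with the allyl-like remainder, and it expected these effects to bring the cost down somewhat. How long should the two partial bonds be? The forecaster pictured nitrogen roughly between the two carbons, and it expected both partial bonds to be long and alike. Where should the transition state stand? The forecaster judged the two sides to be of like stability, so it expected a central transition state.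

What has to be known before any number is trusted? Whose it is, and how it was obtained.

The RGD1 data set reports no path followed from this saddle point at a DFT level; it assigned the saddle point to this reaction with a trained classifier. The saddle point and the energies are the set's: electronic energies at B3LYP-D3/TZVP in the gas phase, each side as the set optimised it. Ours, at B3LYP-D3(BJ)/def2-SVP on the set's geometries, are the bond orders (Wiberg, IAO basis) and the IAO charges.

The geometry comes next. The calculation gives 1.61 Å for N3-C4 and 1.73 Å for C5-N3 at the transition state. The bond orders there answer how much bonding nitrogen has to each carbon: the calculation gives a bond order of 0.80 for N3-C4 and a bond order of 0.68 for C5-N3. On the share of change in each: N3-C4 has made 79% of its change in bond order, and C5-N3 has made 33% of its change in bond order. For the pair as a whole, on average the two forming and breaking bonds stand at 56% of their change in bond order.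

Now the energies. The calculation gives a barrier above the reactant that comes to 69.4 kcal/mol. Between the two sides it gives a reaction energy that comes to -3.4 kcal/mol. For the way back it gives a reverse barrier of 72.7 kcal/mol above the product.

What became of each item? On the forming bond: the blind forecast of 2.10 Å for N3-C4 at the transition state was 0.49 Å too long. On the breaking bond: the forecast of 2.05 Å for C5-N3 was 0.32 Å too long. On the position of the saddle point: the blind forecast that the transition state would be central holds: this is a central transition state. On the height: the blind forecast of 47.0 kcal/mol for the barrier was 22.4 kcal/mol too low.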